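Start with what the drawings show. In the dipole `N#C[C:4]#[N+:1][O-:5]` the carbon C4 carries a cyano group and is triply bonded to N1, which bears the formal positive charge; O5 bears the negative one. In the alkene `O=C[C:2](F)=[CH2:9]` the carbon C2 holds both a fluorine and an aldehyde group, while C9 is a plain methylene end. To reach `N#C[C:4]1=[N:1][O:5][C@:2](F)(C=O)[CH2:9]1`, the bonds C4-C9 and O5-C2 form, C4-N1 drops to a double bond and C9-C2 drops to a single bond. The product ring has five atoms, and C2 ends up with four different neighbours.

The forecaster reasoned that the cyano group should make the dipole hungry for electrons. It thought that the alkene, with aldehyde and fluorine on it, should be short of electrons as well, so that the two partners would be an imperfect electronic pair. The forecaster argued that nitrile oxides should give up little on bending toward an alkene, and that the aldehyde would stay conjugated with the double bond on the s-cis path. A barrier of middling height was therefore expected. For the reaction energy, the forecaster reasoned that trading two pi bonds for two sigma bonds should release a lot, and that lost conjugation and the fluorine on a quaternary carbon would trim this somewhat.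

Before any number, the convention: energies are given in electronic energy at ωB97M-V/def2-TZVP//B3LYP-D3(BJ)/def2-SVP in the gas phase, unless something else is named, and a barrier is counted from the separated molecules. For the saddle point, with its ring of five reacting atoms, the calculation finds an 11.6 kcal/mol barrier in electronic energy above the separated molecules at ωB97M-V/def2-TZVP//B3LYP-D3(BJ)/def2-SVP in the gas phase. On that height, the blind forecast of 12.0 kcal/mol for the barrier in electronic energy above the separated molecules at ωB97M-V/def2-TZVP//B3LYP-D3(BJ)/def2-SVP in the gas phase was 0.4 kcal/mol too high, which counts as a hit. The product side comes out with a reaction energy of -55.4 kcal/mol in electronic energy between the separate, relaxed molecules of the two sides at ωB97M-V/def2-TZVP//B3LYP-D3(BJ)/def2-SVP in the gas phase. The blind forecast of -42.0 kcal/mol for the reaction energy in electronic energy between the separate, relaxed molecules of the two sides at ωB97M-V/def2-TZVP//B3LYP-D3(BJ)/def2-SVP in the gas phase was 13.4 kcal/mol too high.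

The same saddle point can be quoted in other kinds of energy. As a start, going from electronic energy to electronic energy with zero-point energy at B3LYP-D3(BJ)/def2-SVP in the gas phase moves the barrier, counted from the separated molecules, by 0.1 kcal/mol, which counts as about the same. Next, going from electronic energy to enthalpy at B3LYP-D3(BJ)/def2-SVP in the gas phase moves the barrier, counted from the separated molecules, by 0.3 kcal/mol, which counts as about the same. The free energy is another matter: going from electronic energy to free energy (harmonic, 1 atm) at B3LYP-D3(BJ)/def2-SVP in the gas phase raises the barrier, counted from the separated molecules, by 10.8 kcal/mol. The treatment of low modes after Grimme lets each vibration's entropy lie between that of a harmonic oscillator and that of a free rotor, closer to the rotor the softer the vibration, while zero-point energy and enthalpy stay harmonic. With that treatment the climb is a 23.0 kcal/mol barrier in free energy (low modes after Grimme, 1 atm) above the separated molecules at ωB97M-V/def2-TZVP//B3LYP-D3(BJ)/def2-SVP in the gas phase. Changing the standard state of the harmonic value leaves a 20.6 kcal/mol barrier in free energy (harmonic, 1 M) above the separated molecules at ωB97M-V/def2-TZVP//B3LYP-D3(BJ)/def2-SVP in the gas phase.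

Last comes the choice of method: on the geometries optimised at B3LYP-D3(BJ)/def2-SVP, the saddle point's and those of the minima on both sides, the barrier in electronic energy above the separated molecules in the gas phase comes to 7.8 kcal/mol at B3LYP-D3(BJ)/def2-SVP, 5.9 kcal/mol at B3LYP-D3(BJ)/6-31G(d), 12.7 kcal/mol at M06-2X/6-311+G(d,p), 11.3 kcal/mol at ωB97X-D/def2-SVP and 11.6 kcal/mol at ωB97M-V/def2-TZVP.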